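What could the forecaster see? The structures, the bonds that change, the level, the medium and the question. What could it not see? Any number of the calculation.

I start from the drawn step: `F[C:6]1=[CH:2][C@@H:3](c2ccccc2)[N:9]=[N:1][CH2:4]1>>F[C:6](/[CH:2]=[CH:3]/c1ccccc1)=[CH2:4].[N:9]#[N:1]`. As drawn, from left to right, this step is a retro-Diels-Alder loss of dinitrogen from a 3,6-dihydropyridazine to a diene.

I read the left side. The ring has six atoms: C6, C2, C3, N9, N1 and C4. C3 carries the phenyl group. C6 carries the fluorine. C4 is a methylene. N9 and N1 share a double bond, and C6 and C2 share another. Now the changes. C3-N9 breaks. C4-N1 breaks. C3-C2 rises to a double bond. C6-C4 rises to a double bond. C2-C6 drops to a single bond. N1-N9 rises to a triple bond. The right side holds a diene and dinitrogen.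

Now the forecaster's line. The forecaster reasoned that the driving force should be enormous because dinitrogen leaves. From that the forecaster concluded that the transition state should be early. The forecaster argued that the phenyl group should spread out the character developing at C3. It expected C3-N9 to be the more stretched of the two breaking bonds. The forecaster judged that the fluorine on C6 would give no help to cleavage at C4. The forecaster reasoned that the nitrogen-nitrogen bond would gain so much strength that the step should be facile. It expected benzylic assistance to lower the barrier further. It guessed one number for the barrier and one length for each breaking bond.

Now the calculation, item by item. I begin with the phenyl side of the ring. The optimised structures have a C3-N9 distance of 1.52 Å at the reactant end of the path, then a C3-N9 distance of 1.88 Å at the transition state. The forecast of 2.20 Å for C3-N9 came out 0.32 Å too long.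

I move to the methylene side. The calculation has a C4-N1 distance of 1.51 Å at the reactant end of the path, then a C4-N1 distance of 1.72 Å at the transition state. The forecast of 1.92 Å for C4-N1 came out 0.20 Å too long.

Distances are settled. Bond orders come next. The charges are IAO charges and the bond orders are of Wiberg's kind, in the IAO basis, at B3LYP-D3(BJ)/def2-SVP. For the two breaking bonds I read a bond order of 0.56 for C3-N9 at the transition state and a bond order of 0.69 for C4-N1. Around the carbon chain I read a bond order of 1.23 for C3-C2, a bond order of 1.18 for C6-C4 and a bond order of 1.58 for C2-C6. The nitrogen pair has a bond order of 2.30 for N1-N9.

How far have the breaking bonds come? C3-N9 has covered 40% of the way to its product bond order. C4-N1 has covered 28% of the way to its product bond order. The two breaking bonds have made 34% of their change in bond order on average. The blind forecast that the transition state would be early holds: this is an early transition state.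

I turn to the energies. Unless something else is named, an energy here is a free energy (low modes after Grimme, 1 M) at ωB97M-V/def2-TZVP on geometries from B3LYP-D3(BJ)/def2-SVP in the gas phase, and a barrier is counted from the reactant at its lowest located minimum. The path has a single stage. For the whole step I have a reaction energy in free energy (low modes after Grimme, 1 M) between the separate, relaxed molecules of the two sides at ωB97M-V/def2-TZVP//B3LYP-D3(BJ)/def2-SVP in the gas phase that comes to -55.9 kcal/mol.

How much does a continuum medium matter for the climb? I try the polar medium. Going from the gas phase to the SMD (solvation model based on density) continuum model of acetonitrile at B3LYP-D3(BJ)/def2-SVP, in electronic energy, moves the barrier, counted from the reactant at its lowest located minimum, by 0.8 kcal/mol, which counts as about the same. I try the aromatic one. Going from the gas phase to the SMD (solvation model based on density) continuum model of toluene at B3LYP-D3(BJ)/def2-SVP, in electronic energy, moves the barrier, counted from the reactant at its lowest located minimum, by 0.7 kcal/mol, which counts as about the same.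

Last comes the height itself. On the geometries optimised at B3LYP-D3(BJ)/def2-SVP, the saddle point's and those of the minima on both sides, the barrier in free energy (low modes after Grimme, 1 M) above the reactant at its lowest located minimum in the gas phase comes to 5.1 kcal/mol at B3LYP-D3(BJ)/def2-SVP, 3.0 kcal/mol at B3LYP-D3(BJ)/def2-TZVP, 8.6 kcal/mol at PBE0-D3(BJ)/def2-SVP, 8.4 kcal/mol at ωB97X-D/6-311+G(d,p) and 8.0 kcal/mol at ωB97M-V/def2-TZVP. The blind forecast of 22.0 kcal/mol for the barrier in free energy (low modes after Grimme, 1 M) above the reactant at its lowest located minimum at ωB97M-V/def2-TZVP//B3LYP-D3(BJ)/def2-SVP in the gas phase came out 14.0 kcal/mol too high.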